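On seeing the two structures, the forecaster thought of a cycloaddition in which the chlorinated ring would supply four carbons and the small carbonyl compound would supply its carbon and its oxygen. The drawn structures show what has to happen. Partner A is `Cl[C:1]1=[CH:2]CC[CH:7]=[CH:9]1`, which bears C1, C2, C7 and C9, and partner B is `[CH2:5]=[O:6]`, which bears C5 and O6. In the product `Cl[C:1]1=[CH:9][C@@H:7]2CC[C@H:2]1[O:6][CH2:5]2` an oxygen-containing bridge spans the carbocycle. C7-C5 forms and C2-O6 forms. C9-C1 rises to a double bond. C7-C9 drops to a single bond, C1-C2 drops to a single bond, and C5-O6 drops to a single bond.

The forecaster reasoned that the cyclic four-carbon unit would already have the shape needed for reaction, so that no conformational price should be paid. It expected, however, that building a bridged bicycle would cost energy at the saddle point. The forecaster judged the carbonyl compound to be a reluctant reaction partner when no acid assists it, since it thought that the carbonyl group lacked a conjugating acceptor. The chlorine on C1 was expected to perturb the frontier orbitals only weakly and to change the rate hardly at all. From these considerations the forecaster inferred where the height of the barrier should lie.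

On geometry, the forecaster argued that the carbon-carbon contact should be the tighter of the two at the saddle point. It expected the carbon-oxygen contact to remain the wider one, since it pictured bonding through the oxygen as a more ionic approach. The forecaster concluded that both new bonds would still be clearly stretched beyond their final lengths, and it guessed a central transition state.

The optimised saddle point can now be inspected bond by bond. It has C7-C5 at 2.04 Å at the transition state; the forecast of 2.05 Å for C7-C5 is 0.01 Å longer than the calculated value and counts as a hit. The other new contact appears as C2-O6 at 2.07 Å. For this carbon-oxygen distance, the forecast of 2.30 Å for C2-O6 is 0.23 Å longer than the calculated value. For reference, the finished bicycle has C7-C5 at 1.54 Å at the product end of the path and C2-O6 at 1.43 Å.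

How far has the bonding come at these distances? One convention is needed here: charges are IAO charges and bond orders are Wiberg bond orders in the IAO basis, at B3LYP-D3(BJ)/def2-SVP. By that measure, C7-C5 has covered 47% of the way to its product bond order at the transition state, and C2-O6 has covered 33% of the way to its product bond order. Averaged, the two forming bonds have made 40% of their change in bond order on average. The blind forecast that the transition state would be central holds: the saddle point is central. Electron density moves between the molecules as well: partner A has given up 0.22 e of charge at the transition state. Among the frontier orbitals, the gap from the HOMO of partner A to the LUMO of partner B at B3LYP-D3(BJ)/def2-SVP, 4.8 eV, is smaller than the gap from the HOMO of partner B to the LUMO of partner A at B3LYP-D3(BJ)/def2-SVP, 6.3 eV.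

The energies come next, and their convention is stated once: what follows is electronic energy at ωB97M-V/def2-TZVP on geometries from B3LYP-D3(BJ)/def2-SVP in the gas phase wherever nothing else is named, with each barrier counted from the separated molecules. Splitting the climb into parts, the electronic distortion energy of partner B at B3LYP-D3(BJ)/def2-SVP in the gas phase, 10.9 kcal/mol, is smaller than that of partner A, 26.0 kcal/mol. Against these costs stands an electronic interaction energy of -20.5 kcal/mol between the two distorted partners at the transition state at B3LYP-D3(BJ)/def2-SVP in the gas phase. The cycloaddition as a whole has a reaction energy of -24.9 kcal/mol in electronic energy between the separate, relaxed molecules of the two sides at ωB97M-V/def2-TZVP//B3LYP-D3(BJ)/def2-SVP in the gas phase. The surrounding medium was varied too: going from the gas phase to the SMD (solvation model based on density) continuum model of acetonitrile at B3LYP-D3(BJ)/def2-SVP, in electronic energy, moves the barrier, counted from the separated molecules, by 0.1 kcal/mol, which counts as about the same. For the climb itself the calculation finds a barrier of 21.7 kcal/mol in electronic energy above the separated molecules at ωB97M-V/def2-TZVP//B3LYP-D3(BJ)/def2-SVP in the gas phase. The blind forecast of 25.0 kcal/mol for the barrier in electronic energy above the separated molecules at ωB97M-V/def2-TZVP//B3LYP-D3(BJ)/def2-SVP in the gas phase lies 3.3 kcal/mol over the calculated value.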